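`CC[N+:7](=[CH2:6])[O-:5].c1coc([C:1]#[N:3])n1>>CC[N:7]1[CH2:6][N:3]=[C:1](c2ncco2)[O:5]1`

`CC[N+:7](=[CH2:6])[O-:5].CCC[C:1]#[N:3]>>CCC[C:1]1=[N:3][CH2:6][N:7](CC)[O:5]1`

The pair shown is made of two reactions of a single class: from left to right as drawn, a 1,3-dipolar cycloaddition of a nitrone to a cyano group each time.

Same in both members: the left-hand side starts with one nitrone, its methylene carbon C6 double-bonded to N7, which also bears an ethyl group and O5, with a formal plus on N7 and a formal minus on O5. Its partner on the left is a cyano group, C1 triple-bonded to N3. The right-hand side is a single molecule, a five-membered ring running N7, C6, N3, C1, O5 and back to N7. New bonds on the right: C6-N3 and O5-C1 form. Also, C6-N7 drops to a single bond, N3-C1 drops to a double bond, and the formal charges on N7 and O5 are gone. The changed group sits on C1, one of the atoms whose bonds change. The top reaction is the oxazol-2-yl member: its C1 carries an oxazol-2-yl group, bonded through the ring carbon between that ring's oxygen and nitrogen. In the propyl member, C1 carries a propyl chain, bonded through its end carbon. On the left-hand side this group stands on the cyano carbon; on the right-hand side it stands on the ring carbon C1, double-bonded to N3 and singly bonded to O5.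

Reaction energies are ranked with their signs, the more negative being the lower, and not ranked at 1.0 kcal/mol or less apart; the same structures, optimised at B3LYP-D3(BJ)/def2-SVP, are used for both kinds of energy, and the harmonic frequencies come from that level; the four reaction energies are computed at B3LYP-D3(BJ)/def2-SVP for the gas phase; either member's reaction energy is a difference between the separate, relaxed molecules of the two sides: right-hand side less left-hand side; free energy is meant at 298.15 K, with each molecule as an ideal gas at 1 atm; where two molecules become one, the free motion of two is traded for vibration in one, and the entropy so lost puts the reaction energy in free energy above the electronic one.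

In electronic energy, -29.1 kcal/mol is computed as the reaction energy of the oxazol-2-yl member, -25.9 kcal/mol as that of the propyl member, so that the oxazol-2-yl member lies 3.2 kcal/mol lower.

The oxazol-2-yl member has a reaction energy of -12.6 kcal/mol in free energy, the propyl member one of -9.5 kcal/mol; the two differ by 3.1 kcal/mol, with the oxazol-2-yl member the lower.

The difference, the propyl member's reaction energy less the oxazol-2-yl member's, is itself a reaction energy: that of a formal exchange, the propyl member's reaction run forwards and the oxazol-2-yl member's run backwards.

The oxazol-2-yl member's reaction energy shifts by +16.5 kcal/mol between electronic energy and free energy; the propyl member's shifts by +16.4 kcal/mol; that takes the difference from +3.2 kcal/mol to +3.1 kcal/mol: a change of 0.1 kcal/mol.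

From 43 reactions of this class 48 pairs were formed and counted: a reaction energy shifts by 16.5 kcal/mol in the median, a difference by 0.4 kcal/mol (sizes only); eight in ten differences change by 0.7 kcal/mol at most; a lower member can be named in electronic energy in 27 pairs: in free energy the same member is lower in 26, the other in none, and the call is too close in 1; that count includes this pair.

In the case of one more pair from this class, the difference in electronic energy serves as the estimate in free energy, to within 0.7 kcal/mol eight times out of ten; of the 27 ranked pairs the ranking survives in 26; single reaction energies are shifted at least twice as much, 16.5 kcal/mol against 0.4 kcal/mol in the median; what is measured is the change of the kind of energy, not the error of the harmonic treatment.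

Carried over unchanged, this pair's difference would be off by 0.1 kcal/mol, within the 0.7 kcal/mol allowed; in electronic energy as in free energy, the lower reaction energy belongs to the oxazol-2-yl member.

How often such an estimate holds was counted on some computed cases of the class; for further cases it may hold less often.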